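`C[C:3](=[O:1])/[CH:9]=[CH:4]\[O:6][SiH2:7]c1c(F)c(F)c(F)c(F)c1F`

Notes to self: read the drawing first. Si7 sits on O6 and carries two hydrogens and a pentafluorophenyl ring. O6 sits on C4, C4 is double-bonded to C9, and C9 joins C3, which holds the methyl group and the carbonyl oxygen O1. The full drawn step: `C[C:3](=[O:1])/[CH:9]=[CH:4]\[O:6][SiH2:7]c1c(F)c(F)c(F)c(F)c1F>>C/[C:3]([O:1][SiH2:7]c1c(F)c(F)c(F)c(F)c1F)=[CH:9]/[CH:4]=[O:6]`.

Going left to right, O1-Si7 forms and O6-Si7 breaks. C3-C9 rises to a double bond, and C4-O6 rises to a double bond as well. O1-C3 drops to a single bond, and so does C9-C4. As drawn, from left to right, this step is a 1,5-shift of a silyl group between the two oxygens of a silyl enol ether of a 1,3-dicarbonyl compound.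

The forecaster judged that the pentafluorophenyl ring and the two small hydrogens would make silicon quite Lewis acidic. The forecaster pictured a pentacoordinate silicon bound to O1 and O6 at once. It reasoned that this acidity should stabilise such a transition state and lower the barrier. The forecaster reasoned that a ketone carbonyl should be more stable than an aldehyde carbonyl. It reasoned that the more substituted enol ether of the product should pull the other way. The forecaster concluded that these two effects would nearly cancel and that the step would be marginally uphill.

Now the energies. Unless something else is named, an energy here is an electronic energy at ωB97M-V/def2-TZVP on geometries from B3LYP-D3(BJ)/def2-SVP in the gas phase, and a barrier is counted from the reactant at its lowest located minimum.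

The calculation finds a barrier in electronic energy above the reactant at its lowest located minimum at ωB97M-V/def2-TZVP//B3LYP-D3(BJ)/def2-SVP in the gas phase that comes to 3.9 kcal/mol. On the height of the saddle point, the blind forecast of 14.0 kcal/mol for the barrier in electronic energy above the reactant at its lowest located minimum at ωB97M-V/def2-TZVP//B3LYP-D3(BJ)/def2-SVP in the gas phase was 10.1 kcal/mol too high.

Next, the kind of energy. The zero-point correction leaves a barrier in electronic energy with zero-point energy above the reactant at its lowest located minimum at ωB97M-V/def2-TZVP//B3LYP-D3(BJ)/def2-SVP in the gas phase that comes to 3.9 kcal/mol. Enthalpy brings a barrier in enthalpy above the reactant at its lowest located minimum at ωB97M-V/def2-TZVP//B3LYP-D3(BJ)/def2-SVP in the gas phase that comes to 3.3 kcal/mol.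

The free energy of activation is the gap in Gibbs energy between the transition state and the reactant, with the thermal terms of both included.

The harmonic treatment yields a barrier in free energy (harmonic, 1 atm) above the reactant at its lowest located minimum at ωB97M-V/def2-TZVP//B3LYP-D3(BJ)/def2-SVP in the gas phase that comes to 5.1 kcal/mol. Going from electronic energy to free energy (harmonic, 1 atm) at B3LYP-D3(BJ)/def2-SVP in the gas phase raises the barrier, counted from the reactant at its lowest located minimum, by 1.2 kcal/mol. Treating the low modes after Grimme gives a barrier in free energy (low modes after Grimme, 1 atm) above the reactant at its lowest located minimum at ωB97M-V/def2-TZVP//B3LYP-D3(BJ)/def2-SVP in the gas phase that comes to 4.7 kcal/mol. Changing the standard state leads to a barrier in free energy (low modes after Grimme, 1 M) above the reactant at its lowest located minimum at ωB97M-V/def2-TZVP//B3LYP-D3(BJ)/def2-SVP in the gas phase that comes to 4.7 kcal/mol.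

Then the question of where the count begins. A second starting point is available, and it comes with a barrier in electronic energy above the minimum at the reactant end of the path at ωB97M-V/def2-TZVP//B3LYP-D3(BJ)/def2-SVP in the gas phase that comes to 3.9 kcal/mol.

Last, where the step leads. The step ends with a reaction energy of 1.0 kcal/mol in electronic energy between the minima at the two ends of the path at ωB97M-V/def2-TZVP//B3LYP-D3(BJ)/def2-SVP in the gas phase. The two sides show a reaction energy of 1.0 kcal/mol in electronic energy between the separate, relaxed molecules of the two sides at ωB97M-V/def2-TZVP//B3LYP-D3(BJ)/def2-SVP in the gas phase. The geometry level has a reaction energy of 0.6 kcal/mol in electronic energy between the minima at the two ends of the path at B3LYP-D3(BJ)/def2-SVP in the gas phase. The blind forecast of 1.0 kcal/mol for the reaction energy in electronic energy between the separate, relaxed molecules of the two sides at ωB97M-V/def2-TZVP//B3LYP-D3(BJ)/def2-SVP in the gas phase was exactly right, which counts as a hit.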